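What the forecaster could see was the drawn structures, the bonds that change, the level and the medium; what it could not see was any number of the calculation. The reaction as drawn is `C(C)CCCCCC(C/[CH:5]=[N:6]/c1ccc(F)cc1)=O.[OH:3][C:11]([C@@H]1CCC[N:4]1[C:2]1=[CH:10]CCCC1)=O>>C1CCC[C@H:10]([C@H:5](CC(=O)CCCCCCC)[NH:6]c2ccc(cc2)F)/[C:2]1=[N+:4]1\[C@H]([C:11](=O)[O-:3])CCC1`. As drawn, the step is an addition of a proline enamine to an imine.

In the reactants C5 is doubly bonded to N6, C10 is doubly bonded to C2, N4 carries C2 and the five-membered ring, and H3 sits on O3 of the carboxylic acid. In the product C5 and C10 are bonded, the former H3 sits on N6, N4 is doubly bonded to C2 with a formal positive charge, and O3 bears a formal negative charge. C5-C10 forms, N6-H3 forms and H3-O3 breaks. C2-C10 turns into a single bond, N4-C2 turns into a double bond and C5-N6 falls to a single bond.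

The forecaster pictured one compact cyclic arrangement in which C10 attacks C5 while the acid hands H3 to N6. It reasoned that the acid alone was too weak in the gas phase to protonate N6. It thought that charge would build on N6 as C10 bonded to C5, and that the basicity of N6 would then rise sharply. H3 should therefore be roughly shared between O3 and N6 at the saddle and lean toward N6.

The forecaster argued that the separated charges of the product would be a penalty in the gas phase. That penalty should push the transition state toward the product and bring C5 and C10 close. For the barrier, the forecaster reasoned that the enamine was a strong donor and that the acid activated the imine. It assumed that the partners were held together in the reference arrangement. It expected the charge separation and the organisation of the ring to add some height.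

The energies and geometries come from OrbMol v2, which is a neural network potential. In what follows, the scale is gas-phase free energy (low modes after Grimme, 298 K, 1 atm), from the partners' complex. The step comes with a reaction energy of 0.5 kcal/mol, from the first minimum to the last. Its saddle point gives a barrier of 14.8 kcal/mol. The blind guess of 12.0 kcal/mol for the barrier turned out 2.8 kcal/mol too low. The start is one located arrangement of the partners, in one conformer, which need not be the lowest.

Now the structure of the saddle point. Wiberg bond orders stem from GFN2-xTB. In the enamine part the computation yields C2-C10 with a bond order of 1.44 in the transition state and N4-C2 with a bond order of 1.32. The imine part shows C5-N6 with a bond order of 1.43, and the carboxyl group shows O3-C11 with a bond order of 1.44. The bond that forms to nitrogen has N6-H3 with a bond order of 0.83 and an N6-H3 distance of 1.04 Å at the saddle, set beside N6-H3 measuring 1.02 Å at the path's product end.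

The new carbon-carbon bond has C5-C10 of length 1.58 Å in the path's last minimum. The same pair of atoms shows C5-C10 with a bond order of 0.29 at the saddle point and a C5-C10 distance of 2.31 Å at the saddle point. The guess of 2.05 Å for C5-C10 lay 0.26 Å too short.

The bond that breaks has an H3-O3 separation of 0.98 Å at the path's start. The same pair of atoms shows H3-O3 with a bond order of 0.06 in the transition state and an H3-O3 distance of 1.77 Å at the saddle. The guess of 1.30 Å for H3-O3 was 0.47 Å too short. The potential stands in for ωB97M-V with def2-TZVPD. One shift fitted to DFT on steps of this kind lowered the energy of the saddle point by three tenths of a kcal/mol. Not drawn is a hydrogen bond at the end, from the former H3 to a carbonyl oxygen of the cyclohexanone proline enamine.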